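`CC(C)C[C:7]1([N+:2](=[O:9])[O-:4])CCC[CH2:6]1`

Which of the bonds H6-O4, H6-C6 and C7-N2 are made and which are broken in the step `CC(C)C[C:7]1([N+:2](=[O:9])[O-:4])CCC[CH2:6]1>>CC(C)C[C:7]1=[CH:6]CCC1.[N:2](=[O:9])[OH:4]`, and what stands on each side of it?

The step drawn here, read from left to right, is a five-centre loss of nitrous acid from a nitroalkane.

H6-O4 forms, while H6-C6 and C7-N2 break: one new bond and two lost. The left side holds one molecule, `CC(C)C[C:7]1([N+:2](=[O:9])[O-:4])CCC[CH2:6]1`, a saturated ring of five carbons. Its ring carbon C7 bears the nitro group through N2, and it also bears an isobutyl group, which leaves C7 with no hydrogen. C6 is a ring methylene carbon bonded to C7, and it carries H6 and a second hydrogen. As drawn, N2 has the positive formal charge and O4 the negative one. In this molecule H6, C6, C7, N2 and O4 form an unbranched chain of five atoms, and the new bond H6-O4 joins its two ends. The right side holds two molecules. One is `CC(C)C[C:7]1=[CH:6]CCC1`, a cyclopentene in which C6-C7 rises to a double bond; C6 now has a single hydrogen, and the isobutyl group stands on C7. The other is `[O:9]=[N:2][OH:4]`, nitrous acid, in which the former H6 is bonded to O4. Here N2 and O4 have no formal charge, and N2 has no bond to carbon.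

Both reaction energies are differences between the separate, relaxed molecules of the two sides, product side less reactant side; everything here is at B3LYP-D3(BJ)/def2-SVP in the gas phase, the geometries and harmonic frequencies too; throughout this class one molecule becomes two.

For this step the calculation gives a reaction energy of 25.3 kcal/mol in electronic energy and of 20.8 kcal/mol with zero-point energy: its correction is -4.5 kcal/mol.

Zero-point energy is what vibrations hold even at absolute zero, and the correction is its change from the reactant side to the product side; two molecules made from one have fewer vibrations together than the one had.

Class aside, over 8,900 computed steps in which one molecule becomes two, none larger than 27 non-hydrogen atoms, the corrections centre on a median of -3.7 kcal/mol, with four in five between -5.0 kcal/mol and -2.4 kcal/mol; for a step whose class is not counted, that gives the rule by the count of molecules: electronic reaction energy less 3.7 kcal/mol, margin 1.3 kcal/mol.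

In this one class 94 steps are counted: median correction -4.4 kcal/mol, four fifths of them between -4.7 kcal/mol and -3.8 kcal/mol; this step's own correction lies inside that range.

The class's rule gives a further step's reaction energy with zero-point energy as its electronic reaction energy less 4.4 kcal/mol, and its margin is 0.6 kcal/mol (how far that range reaches from its median: at least four in five of the counted steps stay within that margin); what the margin covers is the correction's spread, not the error of a reaction energy.

Worked on this step, the rule by the count of molecules gives 21.6 kcal/mol; the calculation has 20.8 kcal/mol; the two lie 0.8 kcal/mol apart, inside the count's margin of 1.3 kcal/mol.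

The class's rule on this step: 25.3 kcal/mol less 4.4 kcal/mol gives 20.9 kcal/mol, which lies 0.1 kcal/mol from the computed 20.8 kcal/mol, inside the class's margin of 0.6 kcal/mol; the nearer estimate is the class's.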